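Take nothing on trust, and begin at the reactant end of the path, where the drawn structures are all there is to go on. The reaction as drawn is `[CH:9]#[N+:2][CH2-:6].C[C:5]#[C:3]c1cc(F)cc(F)c1>>C[C:5]1=[C:3](c2cc(F)cc(F)c2)[CH2:6][N:2]=[CH:9]1`. The step drawn here, read from left to right, is a 1,3-dipolar cycloaddition of a nitrile ylide to an alkyne.

One partner, `[CH:9]#[N+:2][CH2-:6]`, is a chain of three heavy atoms. C9 carries one hydrogen and is joined to N2 by a triple bond, and N2 is joined to C6 by a single bond. N2 carries the formal positive charge. C6, a methylene end, carries the formal negative charge. The other partner, `C[C:5]#[C:3]c1cc(F)cc(F)c1`, holds a triple bond between C3 and C5. C5 bears a methyl group, and C3 bears a phenyl ring with two fluorine atoms on it.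

On the right of the arrow stand two bonds that neither partner has: C9-C5 and C6-C3. Two bonds form, then, and none is drawn as breaking. C5-C3 and C9-N2, triple on the left, are drawn double on the right. The drawn product holds a ring of five atoms, with the methyl group and the fluorinated ring on neighbouring carbons.

Two conventions come in here. What follows is electronic energy at B3LYP-D3(BJ)/def2-SVP in the gas phase wherever nothing else is named, with each barrier counted from the complex of the two partners. By bond order is meant the Wiberg bond order in the IAO basis.

A claim about these atoms needs a distance and an energy beside it. Where do C9 and C5 stand, and C6 and C3, and at what energy? At 3% of the stretch of the path in which the bonds change the electronic energy at B3LYP-D3(BJ)/def2-SVP in the gas phase is 8.2 kcal/mol above the complex of the two partners, with C9-C5 at 2.63 Å (bond order 0.08), C6-C3 at 2.77 Å (0.05).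

Where does the transition state lie? The transition state lies at 26% of the stretch of the path in which the bonds change.

How high is that saddle point? The calculation finds a barrier of 12.1 kcal/mol in electronic energy above the complex of the two partners at B3LYP-D3(BJ)/def2-SVP in the gas phase. Beside it stands a barrier of 13.3 kcal/mol in electronic energy above the complex of the two partners at ωB97M-V/def2-TZVP//B3LYP-D3(BJ)/def2-SVP in the gas phase.

How far have the two forming bonds come at the transition state? The two forming bonds have made 20% of their change in bond order at the transition state, on average: by that measure (under 40% early, over 60% late) it is early; where it lies on the way, in per cent of the stretch, is another measure. Along the path the bonds change in one stage.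

Now look again at C9-C5 and C6-C3: how long are they on the product side of the transition state? At 96% of the stretch of the path in which the bonds change the electronic energy at B3LYP-D3(BJ)/def2-SVP in the gas phase is 64.1 kcal/mol below the complex of the two partners, with C9-C5 at 1.53 Å (bond order 1.05), C6-C3 at 1.67 Å (0.92). The point at 96% of that stretch is not the path's end: its energy stands 20.9 kcal/mol above the minimum at the product end of the path. In the calculation, the step has a reaction energy of -85.0 kcal/mol in electronic energy between the minima at the two ends of the path at B3LYP-D3(BJ)/def2-SVP in the gas phase.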